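`[CH:8]#[N+:4][CH2-:2].CC(C)N(C)[C:6]#[N:1]`

The bonds to make are C8-C6 and C2-N1, and the whole change is drawn in `[CH:8]#[N+:4][CH2-:2].CC(C)N(C)[C:6]#[N:1]>>CC(C)N(C)[C:6]1=[N:1][CH2:2][N:4]=[CH:8]1`. The step drawn here, read from left to right, is a 1,3-dipolar cycloaddition of a nitrile ylide to a cyano group. On the left stand two separate molecules. One is the nitrile ylide `[CH:8]#[N+:4][CH2-:2]`, a chain of three heavy atoms, C8, N4 and C2. It has a triple bond from C8 to N4, a formal positive charge on N4 and a formal negative charge on C2. C8 is its end with one hydrogen, and C2 is a methylene end. The other molecule is `CC(C)N(C)[C:6]#[N:1]`, whose cyano group is the triple bond C6-N1. On C6 sits an amine nitrogen carrying a methyl and an isopropyl group, and N1 is the bare end of the cyano group. On the right stands one neutral molecule, `CC(C)N(C)[C:6]1=[N:1][CH2:2][N:4]=[CH:8]1`, with a five-membered ring made of C6, N1, C2, N4 and C8. The new bond C8-C6 joins the hydrogen-bearing end of the ylide to the cyano carbon. The new bond C2-N1 joins the methylene end to the cyano nitrogen. No atom parts from another anywhere in the drawing; what is lost is bond multiplicity. C6-N1 is drawn as a double bond in the product, and the link between N4 and C8 is drawn double as well. Neither formal charge of the ylide appears on the right.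

Throughout this class two molecules become one; everything here is at B3LYP-D3(BJ)/def2-SVP in the gas phase, the geometries and harmonic frequencies too; the two reaction energies told here are taken between the separate, relaxed molecules of the two sides, as the product side's energy less the reactant side's. A correction of +6.1 kcal/mol leads from this step's reaction energy of -68.3 kcal/mol in electronic energy to -62.2 kcal/mol with zero-point energy. Every vibration keeps some energy even at absolute zero, its zero-point energy, and the correction is the change of that energy; where two molecules join, part of their translation and rotation turns into new vibrations, which add to the product side's zero-point energy. Class aside, over 30,156 computed steps in which two molecules become one, none larger than 28 non-hydrogen atoms, the correction has a median of +4.5 kcal/mol, and four in five lie between +3.4 kcal/mol and +5.6 kcal/mol; where no class is known, the rule by the count of molecules serves: add 4.5 kcal/mol to the electronic reaction energy and keep a margin of 1.1 kcal/mol. That margin comes from the classes counted, most of them cycloadditions, and holds less often outside them. In this class by itself 54 steps are counted: a median correction of +5.3 kcal/mol, with four in five from +5.0 kcal/mol to +5.9 kcal/mol; this step lies over that range. The class's own rule puts the reaction energy with zero-point energy of a further step of the class at its electronic reaction energy plus 5.3 kcal/mol, margin 0.6 kcal/mol, and at least four in five of the counted corrections lie that near the median; it is the correction's spread that the margin measures: how accurate the reaction energy is at this level is another matter. On this step the rule by the count of molecules gives -63.8 kcal/mol against -62.2 kcal/mol computed: 1.6 kcal/mol apart, outside the count's margin of 1.1 kcal/mol. With the class known, -68.3 kcal/mol plus 5.3 kcal/mol comes to -63.0 kcal/mol, which leaves 0.8 kcal/mol to the computed -62.2 kcal/mol, outside the class's margin of 0.6 kcal/mol; of the two the class's rule lands nearer.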